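Two bonds have to be broken in `CN(C)C(=O)c1ccc(-[c:2]2[n:6][n:8][n:5](C)[n:9]2)o1>>CN(C)C(=O)c1ccc([C:2]#[N+:9][N-:5]C)o1.[N:6]#[N:8]`: C2-N6 and N5-N8. As drawn, from left to right, this step is a loss of dinitrogen from a 2,5-disubstituted tetrazole to a nitrile imine.

Which atoms make up the ring that opens? The tetrazole ring of the reactant has five atoms, running C2, N6, N8, N5, N9 and back to C2. C2 is its one carbon, and the other four ring atoms are nitrogens. Drawn with localised bonds, the ring has a double bond at C2-N9 and another at N8-N6, with single bonds at the remaining ring positions.

What do the two broken bonds cut out? C2-N6 and N5-N8 stand on either side of the pair N6 and N8. With both gone, N6 and N8 are bonded to each other alone, and they leave as dinitrogen, `[N:6]#[N:8]`. The N8-N6 link is drawn there as a triple bond.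

What remains of the ring? An open chain of three atoms remains, C2, N9 and N5, in `C[N-:5][N+:9]#[C:2]c1ccc(C(=O)N(C)C)o1`. The product is drawn with a triple bond at C2-N9, a formal positive charge on N9 and a formal negative charge on N5. N9 and N5 are joined by a single line in the drawing, as they are in the drawn ring. Every atom of the reactant appears in one of the two products, and no hydrogen changes place.

What do the reacting atoms carry? N5 bears a methyl group, and it has that group in the product as well. N6, N8 and N9 bear no substituent. C2 bears a furan ring, attached through a carbon next to the furan oxygen. The other carbon next to that oxygen carries the dimethylamide group, bonded through its carbonyl carbon. The furan ring and the dimethylamide group appear unchanged on both sides of the drawn reaction.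

How far have C2-N6 and N5-N8 come at the saddle point between these two ends?

Counted from the minimum at the reactant end of the path, the energies are electronic, at B3LYP-D3(BJ)/def2-SVP in the gas phase; how far a bond has come is measured by the share made of its change in Wiberg bond order from end to end of the path. The barrier comes to 44.0 kcal/mol, the reaction energy to +22.0 kcal/mol. The saddle point has C2-N6 at 1.81 Å (bond order 0.52) and N5-N8 at 2.12 Å (bond order 0.35).

67%: so far, on the mean, the two breaking bonds have come at the saddle point; over 256 steps of the class, computed alike, the median is 68%, and the middle eight tenths run from 67% to 70%: this step lies at the lower edge of that span, within a point of its end. Halved at the median of their reaction energies, +19.1 kcal/mol, these steps show a median of 68% at the saddle points of the less uphill half and of 68% in the other half: within a point of each other: in this class the two halves do not part; this step is of the more uphill half. Three classes computed alike, in the order of their median reaction energies, each with that median and with the median of how far the bonds have come at its saddle points: a 1,5-electrocyclisation of a C-vinyl azomethine ylide, 95 steps: -40.9 kcal/mol, 31%; a ring closure of an alpha-diazoimine to a 1,2,3-triazole, 70 steps: -21.4 kcal/mol, 20%; this step's class, 256 steps: +19.1 kcal/mol, 68%. In this step's class the bonds have come within 2 points of the class's median in eight of ten or more of the steps: so much to allow for on a next step of the class.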